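Reacting atoms first, as drawn in `CC(C)O[c:9]1nc[cH:5][n:4][n:6]1.FC(F)C[C:7]#[CH:8]>>CC(C)O[c:9]1nc[cH:5][c:7](CC(F)F)[cH:8]1.[N:4]#[N:6]`: C9 carries the isopropoxy oxygen and stands between N6 and the ring's third nitrogen. C5 carries a hydrogen and is bonded to N4. On the alkyne, C7 carries the difluoroethyl chain and C8 carries only a hydrogen. Two bonds form, C9-C8 and C5-C7, and two break, C9-N6 and N4-C5. N4 and N6 leave as dinitrogen. The ring that remains has the isopropoxy group on C9 and the chain on C7.

The saddle point and the minima on both sides were optimised at B3LYP-D3(BJ)/def2-SVP, and every other level in these notes is a single point on those geometries. As drawn, from left to right, this step is a Diels-Alder reaction of a triazine or pyridazine with an alkyne in which dinitrogen leaves in the same kinetic step. From the saddle point the path followed at this level leads down to the aromatic ring and dinitrogen and passes the bicyclic adduct's geometry without stopping at a minimum.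

Open questions for later me: how high is the barrier at the geometry's own level? What do the other levels give on the same structures? How far does each of those numbers stand from the first one?

Unless something else is named, an energy here is an electronic energy at B3LYP-D3(BJ)/def2-SVP in the gas phase and a barrier is counted from the separated molecules. For the optimised saddle point, the calculation finds a 23.3 kcal/mol barrier above the separated molecules, in electronic energy at B3LYP-D3(BJ)/def2-SVP in the gas phase. The next level, the one with the dispersion term removed, has a 32.4 kcal/mol barrier above the separated molecules, in electronic energy at B3LYP/def2-SVP//B3LYP-D3(BJ)/def2-SVP in the gas phase. The third level, with another functional and another basis set, puts the step at a 24.9 kcal/mol barrier above the separated molecules, in electronic energy at M06-2X/6-311+G(d,p)//B3LYP-D3(BJ)/def2-SVP in the gas phase.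

Next, the whole reaction, from the alkyne and the triazine to the new ring and dinitrogen. The geometry's own level has a -99.0 kcal/mol reaction energy between the separate, relaxed molecules of the two sides, in electronic energy at B3LYP-D3(BJ)/def2-SVP in the gas phase. With the dispersion term removed, the entry is a -95.7 kcal/mol reaction energy between the separate, relaxed molecules of the two sides, in electronic energy at B3LYP/def2-SVP//B3LYP-D3(BJ)/def2-SVP in the gas phase. The third level has a -100.1 kcal/mol reaction energy between the separate, relaxed molecules of the two sides, in electronic energy at M06-2X/6-311+G(d,p)//B3LYP-D3(BJ)/def2-SVP in the gas phase.

Now the gaps in the barrier, measured against the geometry's own level and taken in the same order. The dispersion term comes up for this saddle point as a piece of its own: at B3LYP-D3(BJ)/def2-SVP, in electronic energy, the D3(BJ) dispersion term lowers the barrier, counted from the separated molecules, by 9.1 kcal/mol. Then the third level: from B3LYP-D3(BJ)/def2-SVP to M06-2X/6-311+G(d,p)//B3LYP-D3(BJ)/def2-SVP the barrier, counted from the separated molecules, rises by 1.6 kcal/mol; both barriers are in electronic energy in the gas phase.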